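`CC(C)C1(C(C)C)C[C:6](=[O+:5][O-:4])C1`

Which bonds have to be made and broken between C6, O5 and O4? You read that off the drawing: `CC(C)C1(C(C)C)C[C:6](=[O+:5][O-:4])C1>>CC(C)C1(C(C)C)C[C:6]2(C1)[O:5][O:4]2`. The step drawn here, read from left to right, is a closure of a carbonyl oxide to a dioxirane. Take the left side first: one molecule, with a four-membered carbon ring that holds C6 as one of its members. C6 is double-bonded to O5, and O5 is singly bonded to O4, which ends the chain. Where do the formal charges stand? O5 carries the plus and O4 carries the minus. Now take the right side: again one molecule, with no formal charge on any atom, in which C6, O5 and O4 make up a three-membered ring. This ring and the four-membered ring have C6 as their one common atom, a spiro centre. What is new on the product side? C6-O4 forms, the one new bond, and it closes the three-membered ring. What is gone? No bond breaks as drawn, but C6-O5 drops to a single bond, and the two formal charges on O5 and O4 are gone. What sits around the reacting atoms? You find two isopropyl groups, both on the ring carbon across from C6. Both reaction energies are differences between the reactant and the product, each at its lowest located minimum, product side less reactant side; the class is one in which one molecule becomes another; energies, geometries and harmonic frequencies alike come from B3LYP-D3(BJ)/def2-SVP, gas phase. A correction of +0.4 kcal/mol leads from this step's reaction energy of -21.0 kcal/mol in electronic energy to -20.6 kcal/mol with zero-point energy. The correction is a change in zero-point energy, the energy that every vibration keeps even at absolute zero: as many molecules leave as entered, and what changes is how stiff the vibrations are. For the 17,607 computed steps of whatever class in which one molecule becomes another, the largest with 26 non-hydrogen atoms, the middle one of the corrections is 0.0 kcal/mol; four in five stay between -0.9 kcal/mol and +1.9 kcal/mol; without a class to go by, the rule by the count of molecules gives the estimate: the electronic reaction energy itself, with a margin of 1.9 kcal/mol. For the 32 steps counted in this class alone the correction has a median of +0.6 kcal/mol and spans +0.3 kcal/mol to +0.8 kcal/mol in four cases of five; this step lies inside that range. The class's own rule puts the reaction energy with zero-point energy of a further step of the class at its electronic reaction energy plus 0.6 kcal/mol, margin 0.3 kcal/mol, that range's farthest reach from its median, which covers at least four in five of the counted steps; what the margin covers is the correction's spread, not the error of a reaction energy. This step by the count of molecules: -21.0 kcal/mol unchanged, against -20.6 kcal/mol from the calculation, a gap of 0.4 kcal/mol, inside the count's margin of 1.9 kcal/mol. The class's rule on this step: -21.0 kcal/mol plus 0.6 kcal/mol gives -20.4 kcal/mol, which lies 0.2 kcal/mol from the computed -20.6 kcal/mol, inside the class's margin of 0.3 kcal/mol; of the two the class's rule lands nearer.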